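`[CH4:1].C=C(C)[NH:2][C:4](N)=O`

The ring of the reacting atoms at the saddle point has four members, C1, H1, N2 and C4, in this step: `[CH4:1].C=C(C)[NH:2][C:4](N)=O>>C=C(C)[NH2:2].N[C:4](=O)[CH3:1]`. In this step a carbon-carbon bond forms, a hydrogen-nitrogen bond forms, a carbon-hydrogen bond breaks and a carbon-nitrogen bond breaks; the steps of its class, steps that start from two molecules, taken from a public data set and computed anew, all share this pattern of bonds between the same elements. Of a structure only the changing bonds, and which of them have an atom in common, decide on membership; 10 non-hydrogen atoms is the largest member's size. One partner is methane: C1 is its carbon, and H1 is one of the four hydrogens on it, with nothing but hydrogen at C1. The other partner is a substituted urea. Its carbonyl carbon C4 carries a doubly bonded oxygen, an amino group with two hydrogens, and N2. N2 has three neighbours: C4, one hydrogen, and an alkene carbon that also bears a methyl group and a terminal methylene. At C1, C1-H1 breaks and C1-C4 forms. At N2, C4-N2 breaks and N2-H1 forms. All four of these bonds are drawn as single bonds. The products are two molecules. One is acetamide, where C4 now bears the methyl group built on C1, next to its oxygen and its amino group. The other is an enamine, where N2 now bears the former H1 and its original hydrogen beside the alkene carbon. B3LYP-D3(BJ)/def2-SVP for energies, geometries and harmonic frequencies alike, ideal gases at 298.15 K and 1 atm each; in this class two molecules meet at the saddle point, and barriers count from the separated molecules. A Gibbs free energy of activation adds to the electronic barrier the changes in zero-point energy, thermal enthalpy and, times minus the temperature, entropy. This step's barrier goes from 83.6 kcal/mol in electronic energy to 89.8 kcal/mol in free energy: by +6.2 kcal/mol. At the saddle point the two partners travel and tumble as one body; the free motion that is lost shows in the entropy term, +9.0 kcal/mol by itself. Among 130 steps of this class the correction runs from +8.3 kcal/mol to +11.2 kcal/mol in four cases of five, with +9.7 kcal/mol as its median; the step told here lies under that range. Adding 9.7 kcal/mol to the electronic barrier of each of these steps gave the one in free energy to within 1.5 kcal/mol in at least four cases in five: the margin to keep. 83.6 kcal/mol plus 9.7 kcal/mol makes 93.3 kcal/mol; computed: 89.8 kcal/mol; the gap, 3.5 kcal/mol, lies outside the margin.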